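`C[c:1]1[n:7][n:2][n:8](-c2cccc(C3CCC3)c2)[n:4]1`

C1-N7 breaks and N8-N2 breaks, in the same step, so the ring opens at two places and a two-atom fragment leaves. No new bond forms between atoms that start apart. C1-N4 goes from a ring bond to the triple bond drawn in the product, and N2-N7 goes from a ring bond to the triple bond of dinitrogen. The whole change, with labels: `C[c:1]1[n:7][n:2][n:8](-c2cccc(C3CCC3)c2)[n:4]1>>C[C:1]#[N+:4][N-:8]c1cccc(C2CCC2)c1.[N:7]#[N:2]`.

Now the pieces, one at a time, so I can redraw this later. The reactant, `C[c:1]1[n:7][n:2][n:8](-c2cccc(C3CCC3)c2)[n:4]1`, is a single five-membered ring of one carbon and four nitrogens, with a substituent on two of its atoms. Walking round the ring from the carbon gives C1, N7, N2, N8, N4, and back to C1. C1 carries a methyl group. N8 carries a phenyl ring, and that phenyl ring has a cyclobutyl group meta to N8. N4 stands between the two substituted atoms, joined to both. N7 and N2 lie on the other side of the ring and carry nothing.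

Two molecules come out. N7 and N2 leave as dinitrogen, `N#N`, with neither substituent on it. The other product, `C[C:1]#[N+:4][N-:8]c1cccc(C2CCC2)c1`, is an open chain that runs from the methyl group through C1, N4 and N8 to the phenyl ring. As drawn, N4 has a formal positive charge and N8 a formal negative charge. The methyl group stays on C1, and the phenyl ring stays on N8 with its cyclobutyl group still meta. So the five ring atoms of the reactant are shared out: three in the chain, two in dinitrogen.

As drawn, this reaction is a loss of dinitrogen from a 2,5-disubstituted tetrazole to a nitrile imine; a card of that class is counted over 39 such reactions that we have computed ourselves, each with a path that joins its two ends; all of them have an acceptor group, an alkyl group or a substituted alkyl group as their varied group; this reaction, of which the same holds, is not among them. At ωB97M-V/def2-TZVP//B3LYP-D3(BJ)/def2-SVP in the gas phase, all energies are electronic; a barrier counts from the minimum at the reactant end of the path. From 45.7 kcal/mol to 52.9 kcal/mol run the middle eight tenths of the card's barriers; their median, 51.5 kcal/mol, is what the card estimates for this reaction. As an estimate for a member left out, the median of the others has a mean absolute error of 2.3 kcal/mol; for 79% of the members it lies within two kcal/mol. Calculated, this reaction's barrier is 47.3 kcal/mol. Against the card's middle eight tenths this barrier lies inside the span. The estimate came out 4.2 kcal/mol too high, a miss larger than the card's mean error of 2.3 kcal/mol. At the saddle point, C1-N7 measures 1.78 Å to 1.83 Å in eight of ten of the card's reactions; the estimate, their median, is 1.81 Å, the calculated length 1.78 Å, 0.03 Å apart; N8-N2 measures 2.13 Å to 2.26 Å in eight of ten of the card's reactions; the estimate, their median, is 2.16 Å, the calculated length 2.19 Å, 0.03 Å apart. By how far its bonds have changed, this is a late transition state.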